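In `CC[C:6]#[N+:4][N-:5]C.CN(C)C(=O)[C:8]#[N:3]>>CC[c:6]1[n:4][n:5](C)[c:8](C(=O)N(C)C)[n:3]1`, two bonds have to form, C6-N3 and N5-C8, and none is drawn as breaking. C6-N4 and N3-C8 are drawn triple on the left and lie in the ring on the right. The step drawn here, read from left to right, is a 1,3-dipolar cycloaddition of a nitrile imine to a cyano group. Partner A is `CC[C:6]#[N+:4][N-:5]C`, which bears N4, N5 and C6, and partner B is `CN(C)C(=O)[C:8]#[N:3]`, which bears N3 and C8. Partner A is drawn with a formal positive charge on N4 and a formal negative charge on N5. An ethyl group sits on C6, a methyl group on N5 and the dimethylamide group on C8. C6-N3 therefore joins a substituted carbon to a nitrogen that bears no group, whereas N5-C8 joins two atoms that each carry one.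

The drawing leaves several questions open. How long are the new bonds at the saddle point? Does one of them stand further along than the other? How much have the two triple bonds given up by then? And which partner passes charge to which?

The saddle point, with a single imaginary frequency of 323i cm-1, holds 2.17 Å for C6-N3 and 2.25 Å for N5-C8 at the transition state. In the finished ring the calculation has C6-N3 measuring 1.36 Å at the product end of the path and N5-C8 measuring 1.37 Å. The bond orders are of Wiberg's kind, in the IAO basis and the charges are IAO charges, at B3LYP-D3(BJ)/def2-SVP. The two new bonds show a bond order of 0.25 for C6-N3 at the transition state and a bond order of 0.23 for N5-C8. The two bonds drawn triple in the reactants show a bond order of 2.14 for C6-N4 and a bond order of 2.59 for N3-C8. The two forming bonds have made 18% of their change in bond order on average, and at the transition state, C6-N3 and N5-C8 are about equally far along. This is an early transition state, and the path runs in one stage.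

Now the direction of charge flow between the reacting molecules. Partner A has given up 0.14 e of charge at the transition state, and partner B has taken up 0.14 e of charge at the transition state. Of the two possible pairings of frontier orbitals, the gap from the HOMO of partner B to the LUMO of partner A at B3LYP-D3(BJ)/def2-SVP, 7.2 eV, is larger than the gap from the HOMO of partner A to the LUMO of partner B at B3LYP-D3(BJ)/def2-SVP, 4.2 eV. At the carbon end of partner A, C6 carries -0.02 e on C6 at the reactant end of the path and then 0.12 e on C6 at the transition state.

What does it cost to bend each partner into its shape at the saddle point, and what comes back once they interact? Unless something else is named, barriers are counted from the separated molecules and given in electronic energy with zero-point energy, in the gas phase, at ωB97M-V/def2-TZVP//B3LYP-D3(BJ)/def2-SVP. The electronic distortion energy of partner A at B3LYP-D3(BJ)/def2-SVP in the gas phase, 14.7 kcal/mol, is larger than that of partner B, 2.9 kcal/mol. Against this cost stands an electronic interaction energy of -19.8 kcal/mol between the two distorted partners at the transition state at B3LYP-D3(BJ)/def2-SVP in the gas phase.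

How high is the step itself? The calculation gives a barrier of 1.9 kcal/mol at ωB97M-V/def2-TZVP//B3LYP-D3(BJ)/def2-SVP in the gas phase, in electronic energy with zero-point energy, above the separated molecules. A second count, from the pair once it has met, gives a barrier of 9.8 kcal/mol at ωB97M-V/def2-TZVP//B3LYP-D3(BJ)/def2-SVP in the gas phase, in electronic energy with zero-point energy, above the complex of the two partners. And where does the step end? It ends in the five-membered ring of the product, with a reaction energy of -86.3 kcal/mol at ωB97M-V/def2-TZVP//B3LYP-D3(BJ)/def2-SVP in the gas phase, in electronic energy with zero-point energy, between the separate, relaxed molecules of the two sides.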